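What could the forecaster see? The drawn reaction, `CCS[C@H]1C[C@H:6]2[CH:8]=[CH:2][C@@H:7]1[C:4](=O)[O:3]2>>O=[C:4]=[O:3].CCS[C@H]1C[CH:6]=[CH:8][CH:2]=[CH:7]1`, with the bonds that change in it. What it could not see is any number of the calculation: no energy, no distance, no bond order.

Read the left side atom by atom. A six-membered carbocycle runs through C6, C8, C2 and C7 and two other carbons, one of which bears the ethylthio group and is joined to C7. C8 and C2 share the double bond. A bridge of two atoms, the carbonyl carbon C4 and the oxygen O3, links C7 to C6. To reach the right side, C7-C4 and C6-O3 break, C4 and O3 leave as carbon dioxide, C7-C2, C8-C6 and O3-C4 rise to double bonds, and C2-C8 drops to a single bond. The step drawn here, read from left to right, is a retro-Diels-Alder loss of carbon dioxide from the bicyclic adduct of a 2-pyrone and an alkene.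

What has to be known? How high the climb is, how far each breaking bond stretches at the top, and where on the path the top stands. The forecaster reasoned that the bonds being broken were ordinary single bonds, and it expected a barrier to remain even with carbon dioxide as a very stable product. The forecaster thought the carbon-oxygen bond the weaker and more polar of the two, and it expected C6-O3 to be the less stretched partner at the top. It reasoned that C7-C4 would have to stretch further to reach the same degree of cleavage. The forecaster judged the step exergonic with both bonds stretched past their normal lengths, and it concluded that the transition state should be central.

Now to the energies. Unless something else is named, an energy here is a free energy (low modes after Grimme, 1 atm) at ωB97M-V/def2-TZVP on geometries from B3LYP-D3(BJ)/def2-SVP in the gas phase, and a barrier is counted from the reactant at its lowest located minimum. Where does the step end? The calculation assigns it a reaction energy in free energy (low modes after Grimme, 1 atm) between the separate, relaxed molecules of the two sides at ωB97M-V/def2-TZVP//B3LYP-D3(BJ)/def2-SVP in the gas phase that comes to -18.2 kcal/mol. And how high is the climb? With the saddle point and the minima on both sides kept as optimised at B3LYP-D3(BJ)/def2-SVP, the barrier in free energy (low modes after Grimme, 1 atm) above the reactant at its lowest located minimum in the gas phase comes to 28.1 kcal/mol at B3LYP-D3(BJ)/def2-SVP, 27.4 kcal/mol at B3LYP-D3(BJ)/6-31G(d), 35.5 kcal/mol at M06-2X/6-311+G(d,p), 35.3 kcal/mol at ωB97X-D/def2-SVP and 35.9 kcal/mol at ωB97M-V/def2-TZVP. The blind forecast of 31.0 kcal/mol for the barrier in free energy (low modes after Grimme, 1 atm) above the reactant at its lowest located minimum at ωB97M-V/def2-TZVP//B3LYP-D3(BJ)/def2-SVP in the gas phase came out 4.9 kcal/mol too low.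

Is the top a true saddle point, and does anything lie on the way to it? The optimised saddle point has a single imaginary frequency of 516i cm-1. The path runs in one stage.

How far has the carbon-carbon bond stretched by then? Along the path the bond shows a C7-C4 distance of 1.53 Å at the reactant end of the path and a C7-C4 distance of 1.77 Å at the transition state. The forecast of 2.25 Å for C7-C4 came out 0.48 Å too long. The same question for the carbon-oxygen bond brings a C6-O3 distance of 1.45 Å at the reactant end of the path and a C6-O3 distance of 2.17 Å at the transition state. The forecast of 2.05 Å for C6-O3 came out 0.12 Å too short, which counts as a hit. But the guess that C6-O3 would be the less stretched of the two bonds does not hold.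

How does the motion across the saddle divide between them? C7-C4 makes up 57% of the stretching of the two breaking bonds in the imaginary mode, and C6-O3 makes up 43% of the stretching of the two breaking bonds in the imaginary mode.

Distances alone leave open how much of each bond is gone. For that question, charges are IAO charges and bond orders are Wiberg bond orders in the IAO basis, at B3LYP-D3(BJ)/def2-SVP. The bond order of C7-C4 at the transition state, 0.61, is larger than that of C6-O3, 0.28. What has happened meanwhile in the ring? The transition state holds a C7-C2 bond order of 1.24 at the transition state, a C8-C6 bond order of 1.42 and a C2-C8 bond order of 1.45. The departing unit has an O3-C4 bond order of 1.49.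

Where does the transition state stand on the path? C7-C4 has made 35% of its change in bond order, and C6-O3 has made 69% of its change in bond order. On average the two breaking bonds stand at 52% of their change in bond order. The blind forecast that the transition state would be central holds: the saddle point is central.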